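I start with what the forecaster had. It had the drawn structures, the bonds that change, the level and the medium. It had no number from the calculation.

The molecules come next. Partner A is `C=[CH:3][CH:1](C)[OH:7]`, which bears C1, C3, H7 and O7, and partner B is `[NH2:9][CH:10]=[O:8]`, which bears O8, N9 and C10. The whole step is `[O:8]=[CH:10][NH2:9].C=[CH:3][CH:1](C)[OH:7]>>C[CH:1]=[O:7].C=[CH:3][CH:10]([OH:8])[NH2:9]`. I read the changes off the drawing. C10-C3 forms. O8-H7 forms. C3-C1 breaks. H7-O7 breaks. At the saddle point six of the named atoms make a ring, and N9 stays outside it.

Now the forecast, retold briefly. The forecaster pictured a cyclic transfer of a vinyl fragment and a hydroxyl hydrogen onto the amide carbonyl group. The forecaster reasoned that the nitrogen lone pair makes the amide carbon a poor place to attack, so that the new carbon-carbon bond would cost extra energy. It reasoned that cleaving a carbon-carbon single bond without charge or catalyst should be demanding. The methyl group on C1 was thought to help the growing carbonyl group only slightly. A large barrier was what it expected. On geometry, the forecaster thought that a hydrogen passing between two oxygens should sit roughly midway. It expected C3-C1 to be stretched well past a normal single bond. It weighed the symmetric hydrogen against the advanced cleavage and guessed a central transition state.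

Now I go through the calculation, one item at a time. I take geometry before energy. The carbon-carbon bond of the alcohol comes up. In the calculation I find C3-C1 at 1.51 Å at the reactant end of the path. At the saddle point I find C3-C1 at 1.88 Å at the transition state. On this length, the forecast of 2.15 Å for C3-C1 is 0.27 Å longer than the calculated value. Next the hydroxyl hydrogen. The optimised structure has H7-O7 at 0.98 Å at the reactant end of the path, and then H7-O7 at 1.20 Å at the transition state. The forecast of 1.25 Å for H7-O7 is 0.05 Å longer than the calculated value and counts as a hit. On the other side of the hydrogen there is O8-H7 at 1.19 Å.

What moves at the saddle point? The structure has a single imaginary frequency of 1190i cm-1. Within that mode, H7-O7 makes up 48% of the stretching of the four forming and breaking bonds in the imaginary mode, and O8-H7 makes up 47% of the stretching of the four forming and breaking bonds in the imaginary mode.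

How far have the bonds come? A convention is needed here: the bond orders are of Wiberg's kind, in the IAO basis and the charges are IAO charges. For the carbon pair, C10-C3 is further along than C3-C1 at the transition state. For the hydrogen, at the transition state, O8-H7 and H7-O7 are about equally far along. Over all four, on average the four forming and breaking bonds stand at 52% of their change in bond order at the transition state. Regarding the position of the saddle point, the blind forecast that the transition state would be central holds: the transition state is central.

Energy is what remains. The convention: barriers are counted from the complex of the two partners; unless something else is named they are given in electronic energy, in the gas phase, at B3LYP-D3(BJ)/def2-SVP. I check the other functionals on the same structures. One single point yields a 71.2 kcal/mol barrier in electronic energy above the complex of the two partners at M06-2X/def2-TZVP//B3LYP-D3(BJ)/def2-SVP in the gas phase. Another yields a 73.4 kcal/mol barrier in electronic energy above the complex of the two partners at ωB97M-V/def2-TZVP//B3LYP-D3(BJ)/def2-SVP in the gas phase. The end points of the path are separated by a 20.9 kcal/mol reaction energy in electronic energy between the minima at the two ends of the path at B3LYP-D3(BJ)/def2-SVP in the gas phase. The climb itself comes out as a 70.0 kcal/mol barrier in electronic energy above the complex of the two partners at B3LYP-D3(BJ)/def2-SVP in the gas phase. As to that height, the blind forecast of 45.0 kcal/mol for the barrier in electronic energy above the complex of the two partners at B3LYP-D3(BJ)/def2-SVP in the gas phase lies 25.0 kcal/mol under the calculated value.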